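`N/[CH:9]=[C:1](N)/[CH:6]=[N:4]\O`

At the saddle point the reacting atoms C9, C1, C6 and N4 form a ring of four atoms, and every bond that changes lies within it. The open-chain reactant `N/[CH:9]=[C:1](N)/[CH:6]=[N:4]\O` carries an amino group on C9 and another on C1, and a hydroxyl group on N4. As drawn, C9 and C1 are joined by a double bond, C1 and C6 by a single bond, C6 and N4 by a double bond. The two ends of this chain of four atoms, C9 and N4, are not bonded to each other.

In the product `N[CH:9]1[N:4](O)[CH:6]=[C:1]1N` they are. C9-N4 forms as the one new bond, and no bond breaks. C1-C9 drops to a single bond. C1-C6 rises to a double bond. C6-N4 drops to a single bond. The amino groups and the hydroxyl group stay on their atoms throughout, so the step is a ring closure of a single molecule, with no atom leaving or entering. The whole change reads `N/[CH:9]=[C:1](N)/[CH:6]=[N:4]\O>>N[CH:9]1[N:4](O)[CH:6]=[C:1]1N`.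

The saddle point and the minima on both sides of it were optimised at B3LYP-D3(BJ)/def2-SVP; each of the other levels is a single point on these geometries. How high is the climb from the open chain to the saddle point of the closure? Which number does each of the levels give for it? How many kcal/mol lie between the closed ring and the open chain at each level?

A convention comes before the numbers: energies are given in electronic energy at B3LYP-D3(BJ)/def2-SVP in the gas phase, unless something else is named, and a barrier is counted from the minimum at the reactant end of the path.

For the closure of C9-N4 the calculation finds that on the geometries optimised at B3LYP-D3(BJ)/def2-SVP, the saddle point's and those of the minima on both sides, the barrier in electronic energy above the minimum at the reactant end of the path in the gas phase comes to 50.4 kcal/mol at B3LYP-D3(BJ)/def2-SVP, 50.8 kcal/mol at B3LYP/def2-SVP and 51.2 kcal/mol at ωB97M-V/def2-TZVP.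

The reaction energies are taken in the same order of levels. At the geometry's own level the product end of the path shows a 20.7 kcal/mol reaction energy in electronic energy between the minima at the two ends of the path at B3LYP-D3(BJ)/def2-SVP in the gas phase. The single points with the same basis set give a 20.5 kcal/mol reaction energy in electronic energy between the minima at the two ends of the path at B3LYP/def2-SVP//B3LYP-D3(BJ)/def2-SVP in the gas phase. The third level yields a 16.4 kcal/mol reaction energy in electronic energy between the minima at the two ends of the path at ωB97M-V/def2-TZVP//B3LYP-D3(BJ)/def2-SVP in the gas phase.

There remain the shifts of the barrier against the geometry's own level. For the first of the two other levels, in electronic energy in the gas phase, the change from B3LYP-D3(BJ)/def2-SVP to B3LYP/def2-SVP//B3LYP-D3(BJ)/def2-SVP moves the barrier, counted from the minimum at the reactant end of the path, by 0.4 kcal/mol, which counts as about the same. For the second, in electronic energy in the gas phase, the change from B3LYP-D3(BJ)/def2-SVP to ωB97M-V/def2-TZVP//B3LYP-D3(BJ)/def2-SVP moves the barrier, counted from the minimum at the reactant end of the path, by 0.8 kcal/mol, which counts as about the same.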